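In `COC(OC)[CH2:3][C:9](=O)[N:6]=[N+:2]=[N-:7]>>COC(OC)[CH2:3][N:6]=[C:9]=O.[N:2]#[N:7]` the bond C3-N6 has to be made, and the bonds C3-C9 and N6-N2 have to be broken. The step drawn here, read from left to right, is a Curtius rearrangement. The left side holds one molecule, an acyl azide. Its carbonyl carbon C9 has a double bond to oxygen and single bonds to the methylene carbon C3 and to N6. The azide chain runs from N6 through N2 to N7, with a double bond between each pair of neighbours, a formal plus charge on N2 and a formal minus charge on N7. Besides its two hydrogens and C9, C3 is bonded to an acetal carbon, which carries one hydrogen and two methoxy groups. The right side holds two molecules. C3 passes from C9 to N6, taking its two hydrogens and the acetal carbon with it. One product is an isocyanate, in which N6 is bonded to C3 and to C9. C9-N6 rises to a double bond, and C9 also has its double bond to oxygen. Both products are drawn with no formal charges. The other product is dinitrogen, with N2 and N7 joined by a triple bond. One set of geometries, optimised at B3LYP-D3(BJ)/def2-SVP, serves both levels; a reaction energy is the difference between the separate, relaxed molecules of the two sides; the energies are electronic, in the gas phase. For this step the calculation gives a reaction energy of -44.0 kcal/mol at B3LYP-D3(BJ)/def2-SVP and of -48.6 kcal/mol at B3LYP-D3(BJ)/def2-TZVP: the reaction energy shifts by -4.6 kcal/mol. Among the 224 steps counted for this class, shifts run from -5.4 kcal/mol to -4.5 kcal/mol in eight cases of ten, with a median of -4.8 kcal/mol; among those counted, this step lies inside that span. For a further step of this class, the reaction energy at B3LYP-D3(BJ)/def2-TZVP is estimated as the one at B3LYP-D3(BJ)/def2-SVP less 4.8 kcal/mol, usually to within 0.6 kcal/mol (how far the span above reaches from its median); the margin tells how well the one level can stand in for the other in this class, not how accurate either is. For this step the rule yields -44.0 kcal/mol less 4.8 kcal/mol, that is -48.8 kcal/mol, where B3LYP-D3(BJ)/def2-TZVP gives -48.6 kcal/mol; 0.2 kcal/mol apart, inside the margin.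

How often such an estimate holds was counted on some computed cases of the class; for further cases it may hold less often.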